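For the step `c1(CCCCc2ccccc2OC)[c:7](oc2c(cccc2)c1=O)[O-:3].[CH3:4][Br:9]>>c1(CCCCc2[c:7]([O:3][CH3:4])oc3c(cccc3)c2=O)c(OC)cccc1.[Br-:9]`, how far have the forming and the breaking bond changed at the saddle point, and how high is the barrier?

In kind, the step is a substitution of halide by an aryloxide. The drawn structures name the bonds. O3-C4 forms and C4-Br9 breaks, and the formal negative charge stands on O3 in the reactants and on Br9 in the products. O3 is bonded to C7, a carbon of the six-membered ring that contains a ring oxygen and a carbonyl group. C7 is bonded to that ring oxygen too, and its other ring neighbour carries a chain of four methylene groups that bears a methoxyphenyl group. C4 carries three hydrogens and Br9, and nothing else.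

Three questions come from this. How long are the two reacting bonds in the single picture of the saddle point? What bond orders do they have there? And which way does charge go between the two reactants?

For the lengths on the two sides, the calculation shows C4-Br9 at 1.96 Å at the reactant end and O3-C4 measuring 1.45 Å at the path's product end. The two reacting bonds appear as O3-C4 at 1.98 Å and C4-Br9 at 2.43 Å at the saddle point. Here, Wiberg bond orders and charges are those of GFN2-xTB. The reacting bonds carry O3-C4 with a bond order of 0.34 in the transition state and C4-Br9 with a bond order of 0.55. What of C7-O3, the bond from O3 into the ring? The calculation finds C7-O3 with a bond order of 1.38. As for the direction of charge, the substrate has given up charge at the transition state, and the bromomethane has taken up charge at the transition state.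

Now the height. As a convention, gas-phase free energy (298 K, 1 atm, low modes treated after Grimme) is meant, measured from the isolated molecules, save where noted. The neural network potential OrbMol v2 supplied the geometries and energies. The step faces a 20.6 kcal/mol barrier. Where do the two sides stand? The computed figure is a reaction energy of 14.9 kcal/mol, between the separated, relaxed molecules of the two sides. A single starting conformer lies behind the barrier. The potential aims to copy ωB97M-V/def2-TZVPD. The uphill reaction energy belongs to the gas phase, where nothing solvates the small halide ion; in a polar solvent such an alkylation as a rule runs downhill.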